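`C1CC1[N+:7](=[CH2:1])[O-:3].CCC[C:2]#[N:4]`

Student: Which bonds change when this nitrone meets this cyano group?

Tutor: A cyclopropyl ring sits on N7 and a propyl chain sits on C2: `C1CC1[N+:7](=[CH2:1])[O-:3].CCC[C:2]#[N:4]>>CCC[C:2]1=[N:4][CH2:1][N:7](C2CC2)[O:3]1`. The step drawn here, read from left to right, is a 1,3-dipolar cycloaddition of a nitrone to a cyano group. Take the nitrone end by end. C1 is a methylene end with two hydrogens, double-bonded to N7. N7 carries a formal positive charge and is bonded to O3, which carries a formal negative charge and has no other partner. In the second molecule, C2 holds the propyl chain and a triple bond to N4, and N4 has no further substituent. Two bonds form in this step: C1-N4 forms between the methylene end and the nitrogen of the cyano group, and O3-C2 forms between the nitrone oxygen and the cyano carbon. C1-N7 drops to a single bond, and N4-C2 drops to a double bond. The new bonds close a five-membered ring in the product, with C1 between N4 and N7, and with C2 between N4 and O3. The product carries no formal charge.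

The geometries are those optimised in the gas phase, and a solvent model enters by single-point energies on them; each barrier stands above the separated molecules; all barriers rest on electronic energies from B3LYP-D3(BJ)/def2-SVP. This step's barrier is 13.6 kcal/mol in the gas phase and 17.7 kcal/mol in a conductor-like polarizable continuum model of acetonitrile; the shift with the change of medium is +4.1 kcal/mol. Among the steps counted for the class, 56 in all, the same change of medium shifts the barrier by +4.1 kcal/mol in the median, and by +1.6 kcal/mol to +6.2 kcal/mol in eight of ten; this step is one of the counted; it lies within that span. Where a further step of this class comes in, add 4.1 kcal/mol to the value in the gas phase, and the result estimates that step's barrier in the conductor-like model of acetonitrile; that estimate has a margin of 2.5 kcal/mol (so far does the span reach from its median); the margin speaks of the shift alone and leaves open whether the continuum model is right; with 2.5 kcal/mol of margin on 4.1 kcal/mol, eight cases of ten share the sign of the shift, while its size runs from +1.6 kcal/mol to +6.2 kcal/mol. For the step at hand, 13.6 kcal/mol plus 4.1 kcal/mol gives 17.7 kcal/mol, the very value computed in the conductor-like model of acetonitrile, to the tenth; with nothing added the gap would be 4.1 kcal/mol.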